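I start at the reactant end. I have two separate molecules, and every bond stands as drawn. I write the step out: `CC(C)(C)[CH:9]=[N+:8]=[N-:4].COC(=O)C[C:1]#[CH:6]>>COC(=O)C[C:1]1=[CH:6][C@H:9](C(C)(C)C)[N:8]=[N:4]1`. The step drawn here, read from left to right, is a 1,3-dipolar cycloaddition of a diazo compound to an alkyne.

I read the left side. The diazo compound holds a chain of three atoms: C9, N8 and N4. C9 carries one hydrogen and a tert-butyl group. N8 sits in the middle of the chain with a formal positive charge. N4 is the terminal atom and has a formal negative charge. C9-N8 is drawn double, and N8-N4 is drawn double too. The alkyne is the other molecule. C6 is its terminal carbon and carries one hydrogen. C1 is its inner carbon and carries a methylene group, which is joined to the ester group. C6-C1 is drawn triple.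

Now I read the right side. The ring has five atoms: C1, C6, C9, N8 and N4. Two bonds form, C9-C6 and N4-C1. C9-N8 drops to a single bond. C6-C1 is drawn double here. N8 and N4 are joined by a double bond in the ring. C9 keeps its hydrogen and its tert-butyl group. C6 keeps its hydrogen, and C1 keeps its methylene group. The formal charges are gone.

So the two ends are clear. The path between them is what I have to work out. I settle my terms now. Unless something else is named, an energy here is an electronic energy at B3LYP-D3(BJ)/def2-SVP in the gas phase and a barrier is counted from the complex of the two partners. Bond orders are Wiberg bond orders in the IAO basis.

I fix on two pairs of atoms: C9 with C6, and N4 with C1. Where do these pairs stand on the climb? Once 25% of the stretch of the path in which the bonds change lies behind, the electronic energy at B3LYP-D3(BJ)/def2-SVP in the gas phase has come to 17.0 kcal/mol above the complex of the two partners; C9-C6 measures 2.31 Å (bond order 0.23), N4-C1 measures 2.42 Å (0.17).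

Where does the transition state lie? The transition state lies at 31% of the stretch of the path in which the bonds change. How high does it stand? The computed climb comes out as a 17.5 kcal/mol barrier above the complex of the two partners, in electronic energy at B3LYP-D3(BJ)/def2-SVP in the gas phase. Beside it stands an 18.6 kcal/mol barrier above the complex of the two partners, in electronic energy at ωB97M-V/def2-TZVP//B3LYP-D3(BJ)/def2-SVP in the gas phase.

How far along does that place the saddle point? Early or late is judged here by the bond orders: on average the two forming bonds have come 26% of their way at the transition state (early under 40%, late over 60%), which makes it early; the place on the way, in per cent of the stretch, is a second measure. The path has a single stage.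

I turn to C9-C6 and N4-C1 on the descent. What do the two bonds measure there? Once 77% of the stretch of the path in which the bonds change lies behind, the electronic energy at B3LYP-D3(BJ)/def2-SVP in the gas phase has come to 17.0 kcal/mol below the complex of the two partners; C9-C6 measures 1.70 Å (bond order 0.90), N4-C1 measures 1.84 Å (0.77).

The path goes on beyond the point at 77% of that stretch: the energy there is still 33.3 kcal/mol above the minimum at the product end of the path. The calculation gives the step a -50.3 kcal/mol reaction energy between the minima at the two ends of the path, in electronic energy at B3LYP-D3(BJ)/def2-SVP in the gas phase.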